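`CO[C@H:4]1[CH:8]=[C:7](C(=O)N(C)C)[C:9]1=O`

A: On C4 sits the methoxy group, on C9 the ring carbonyl oxygen, and on C7 the group that varies: dimethylcarbamoyl in `CO[C@H:4]1[CH:8]=[C:7](C(=O)N(C)C)[C:9]1=O`, bromo in `CO[C@H]1C=C(Br)C1=O`. Both reactants are four-membered rings.

B: And the methoxy group on C4 is common to both. What happens to the ring?

A: C9-C4 breaks. The products are `CO/[CH:4]=[CH:8]/[C:7](=[C:9]=O)C(=O)N(C)C` and `CO/[CH:4]=[CH:8]/[C:7](Br)=[C:9]=O`. As drawn, C9-C7 rises to a double bond, C8-C4 rises to a double bond, and C7-C8 drops to a single bond.

B: Then where does the change stand relative to all that?

A: On C7, an atom bonded directly to C9, which is one end of the breaking bond.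

B: What would one expect from the structures?

A: The forecaster reasoned that the developing ketene would place electron density on C7. It expected the carbamoyl carbonyl to take up that density and stabilize the transition state, and it thought bromine would offer little such relief. The forecaster concluded that the dimethylcarbamoyl member would have the lower barrier. It judged that a twisted amide would conjugate only in part, which should keep the gap between the two barriers limited.

B: And the barriers?

A: Energies are given in electronic energy at ωB97M-V/def2-TZVP//B3LYP-D3(BJ)/def2-SVP in the gas phase, unless something else is named, and a barrier is counted from the reactant at its lowest located minimum. The blind forecast that the dimethylcarbamoyl member would have the lower barrier holds: the barrier in electronic energy above the reactant at its lowest located minimum at ωB97M-V/def2-TZVP//B3LYP-D3(BJ)/def2-SVP in the gas phase for the dimethylcarbamoyl member, 23.5 kcal/mol, is lower than that for the bromo member, 26.3 kcal/mol.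

B: How far apart are they?

A: The barrier in electronic energy above the reactant at its lowest located minimum at ωB97M-V/def2-TZVP//B3LYP-D3(BJ)/def2-SVP in the gas phase of the bromo member lies 2.8 kcal/mol above that of the dimethylcarbamoyl member. The blind forecast of 2.0 kcal/mol for the gap by which the dimethylcarbamoyl member would lie below the other, both barriers taken in electronic energy above the reactant at its lowest located minimum at ωB97M-V/def2-TZVP//B3LYP-D3(BJ)/def2-SVP in the gas phase, came out 0.8 kcal/mol too small, which counts as a hit.

B: Now the transition state of each member. What does C9-C4 look like there, and what do the charges at its two ends look like?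

A: The charges are IAO charges and the bond orders are of Wiberg's kind, in the IAO basis, at B3LYP-D3(BJ)/def2-SVP. The two members are about the same in the share of its change in bond order that C9-C4 has made, the charge on C9 and the charge on C4, all at the transition state.

B: Where on the path does that saddle point sit?

A: The transition state is central in both members.

B: And where does the step end?

A: For the step as a whole, the reaction energy in electronic energy between the separate, relaxed molecules of the two sides at ωB97M-V/def2-TZVP//B3LYP-D3(BJ)/def2-SVP in the gas phase for the bromo member, -0.2 kcal/mol, is higher than that for the dimethylcarbamoyl member, -5.4 kcal/mol.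

B: What do the barriers look like at the level of the geometries?

A: In the calculation, the barrier in electronic energy above the reactant at its lowest located minimum at B3LYP-D3(BJ)/def2-SVP in the gas phase for the dimethylcarbamoyl member, 20.2 kcal/mol, and that for the bromo member, 21.2 kcal/mol, are about the same.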